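The question is how high the barrier of `c1(OC)cc(C2C[C@H](O)C(=O)C=2[c:9]2[cH:7][c:5]([N+]([O-])=O)c(OC)cc2)cc(c1OC)OC.[CH3:8]>>O=[N+]([C:5]1[C@@H:7]([C:9](C=CC=1OC)C1=C(C[C@H](O)C1=O)c1cc(OC)c(c(c1)OC)OC)[CH3:8])[O-]` lies and how long C7-C8 is at the saddle point.

On seeing the structures, the forecaster reasoned that the new bond would turn the ring into a cyclohexadienyl radical and that the transition state should be early. What happens here is an attack of a small carbon radical on a ring carbon of a six-membered aromatic ring. As drawn, C7 in the substrate is a ring carbon bearing hydrogen, bonded to C5, which carries the nitro group, and to C9, which carries the five-membered enone ring. The methyl radical supplies C8. C7-C8 forms, and C9-C7 and C7-C5 each drop to a single bond in the product, which is drawn with its radical centre on C9.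

The forecaster argued that this ring should do better than plain benzene. The forecaster reasoned that the nitro group on C5 could delocalize the spin of the adduct and that the conjugated enone on C9 should extend it further. It reasoned that part of this stabilization should be felt at the transition state. The forecaster also expected polar effects to draw the slightly nucleophilic methyl radical toward the electron-poor ring. The forecaster judged that the twisted nitro group and the large cyclopentenone might cost a little. The forecaster concluded that the barrier should lie clearly below that for benzene. The early transition state should leave the forming bond long.

Values are gas-phase electronic energy, counted from the separated molecules. Both geometries and energies were computed with a neural network potential named OrbMol v2.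

This step carries a reaction energy of -21.4 kcal/mol, between the separate, relaxed molecules of the two sides. For the height asked about, the calculation yields a 5.0 kcal/mol barrier. The blind forecast of 5.5 kcal/mol for the barrier lay 0.5 kcal/mol too high. The barrier comes from one starting conformer.

The geometry around C7 answers the second part. The reactant has C9-C7 at 1.39 Å at the reactant end of the path and C7-C5 measuring 1.38 Å at the reactant end of the path. The optimised product has C9-C7 measuring 1.50 Å at the end of the path and C7-C5 measuring 1.50 Å at the end of the path, along with C7-C8 at 1.55 Å at the path's end. Between these two pictures, the saddle point shows C9-C7 measuring 1.41 Å at the saddle point and C7-C5 measuring 1.40 Å in the transition structure. The new bond in that same picture appears as C7-C8 measuring 2.23 Å at the transition state. The forecast of 2.30 Å for C7-C8 was 0.07 Å too long. The potential approximates ωB97M-V/def2-TZVPD. To match DFT on similar steps, the energy of the separated reactants was raised by four tenths of a kcal/mol.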